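`CCC[C:9]#[N+:10][CH-:3][C:7]1=[C:4]([CH3:1])CCC1>>CCC/[CH:9]=[N:10]/[CH:3]=[C:7]1/CCC[C:4]1=[CH2:1]`

`Brc1ccc([C:9]#[N+:10][CH-:3][C:7]2=[C:4]([CH3:1])CCC2)cc1>>Brc1ccc(/[CH:9]=[N:10]/[CH:3]=[C:7]2/CCC[C:4]2=[CH2:1])cc1`

One class holds both reactions shown: taken from left to right as drawn, either one is a [1,6] shift of hydrogen from a methyl group, cis to the dipole on the far carbon of the vinyl group, to the nitrile carbon of a C-vinyl nitrile ylide, giving a 2-azatriene.

The propyl member and the 4-bromophenyl member differ in one group, the one on C9: a propyl chain in the propyl member, a 4-bromophenyl ring in the 4-bromophenyl member. On the left-hand side of each reaction stands a nitrile ylide. C9 carries a triple bond to N10, which bears the positive formal charge; C3, bearing the negative formal charge and one hydrogen, is bonded to N10 and to C7. C7 and C4 are the double-bonded pair of a five-membered ring, and C4 bears a methyl group, C1, with H1 among its three hydrogens. On the right-hand side of each reaction stands an azatriene. The bond changes are the same for both members. H1-C9 forms and H1-C1 breaks. C1-C4 rises to a double bond. C7-C3 rises to a double bond. C4-C7 drops to a single bond. The carbon-nitrogen triple bond of the left-hand side appears on the right-hand side as a double bond, and neither formal charge remains. The varied group sits on C9 on both sides of each reaction: directly on an atom whose bonds change, the carbon of the new bond to H1. In the propyl member the atom of attachment is the end carbon of the chain; in the 4-bromophenyl member it is a ring carbon, and the bromine stands further off, para to C9.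

Both reaction energies are defined alike: the difference between the reactant and the product, each at its lowest located minimum, with the left-hand side subtracted; structures are not part of the comparison: reactants and products are those of B3LYP-D3(BJ)/def2-SVP, and so are the harmonic frequencies; only the kind of energy changes; level and medium stay B3LYP-D3(BJ)/def2-SVP and the gas phase; two reaction energies within 1.0 kcal/mol of each other are too close to call; otherwise the more negative one is named as the lower; in the zero-point-corrected energy each molecule's electronic energy is raised by the zero-point energy of its harmonic vibrations.

The propyl member has a reaction energy of -20.0 kcal/mol in electronic energy, the 4-bromophenyl member one of -22.2 kcal/mol: the 4-bromophenyl member is lower in reaction energy by 2.2 kcal/mol.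

In the zero-point-corrected energy, -19.1 kcal/mol is computed as the reaction energy of the propyl member, -21.3 kcal/mol as that of the 4-bromophenyl member, so that the 4-bromophenyl member lies 2.2 kcal/mol lower.

The 4-bromophenyl member's reaction energy less the propyl member's equals the energy of an exchange on paper, in which the 4-bromophenyl member's reaction runs forwards and the propyl member's backwards.

The propyl member's reaction energy shifts by +0.9 kcal/mol between electronic energy and the zero-point-corrected energy; the 4-bromophenyl member's shifts by +0.9 kcal/mol; the difference is -2.2 kcal/mol both times: unchanged to the tenth.

Within the class (123 counted pairs from 113 reactions), this change of the kind of energy shifts a reaction energy by 1.0 kcal/mol and the difference within a pair by 0.2 kcal/mol, median sizes; in eight pairs out of ten the difference changes by at most 0.3 kcal/mol; ranking is possible in electronic energy for 88 pairs: in the zero-point-corrected energy the ranking comes out the same in 85, opposite in none, too close to call in 3; this pair was itself counted for the class.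

Given a further pair from this class, the difference in the zero-point-corrected energy can be put equal to the one in electronic energy, a rule that is off by 0.3 kcal/mol or less eight times out of ten; of the 88 ranked pairs the ranking survives in 85; single reaction energies are shifted at least twice as much, 1.0 kcal/mol against 0.2 kcal/mol in the median; the counts compare one setting with the other and give no verdict on the harmonic treatment.

The rule holds exactly here: the difference is the same to the tenth at both settings; the 4-bromophenyl member stays the lower member, in electronic energy and in the zero-point-corrected energy.

How often such an estimate holds was counted on some computed cases of the class; for further cases it may hold less often.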